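Read from the drawn structure, the reactant `C[C:4]([O:8][CH2:5][CH:1]=[CH2:9])=[CH2:7]` has an oxygen atom, O8, between two unsaturated pieces. On one side O8 is bonded to C4, which carries a methyl group and a double bond to the methylene end C7. On the other side O8 is bonded to the methylene carbon C5, which is joined to C1, and C1 has a double bond to the methylene end C9. Apart from the methyl group on C4, the reacting carbons carry only hydrogen atoms. The product `C[C:4](=[O:8])[CH2:7][CH2:9][CH:1]=[CH2:5]` is a methyl ketone with an alkene at the end of its chain. Setting the two drawings side by side gives the list of changes. C7-C9 forms. O8-C5 breaks. C4-O8 rises to a double bond, and so does C5-C1. C7-C4 drops to a single bond, and C1-C9 drops to a single bond as well. The six reacting atoms form a ring of six at the transition state, and the whole change is written as `C[C:4]([O:8][CH2:5][CH:1]=[CH2:9])=[CH2:7]>>C[C:4](=[O:8])[CH2:7][CH2:9][CH:1]=[CH2:5]`.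

The fork does not lie in the bonds, which are the same for both paths, and both lead to `C=CCCC(C)=O`. It lies in the shape of the ring of six at the transition state: one path goes by the name chair, the other by the name boat.

From the structures alone, the forecaster pictured the allyl piece and the vinyl ether piece as staggered over one another in the chair. It reasoned that the hydrogen atoms on the three outer carbons would then keep out of each other's way. In the boat, the two methylene ends were expected to approach eclipsed, and the forecaster thought that C1 and C4 would be brought over one another and would repel. The forecaster judged that nothing on the reacting atoms would push the molecule toward the boat. The methyl group on C4 was expected to tell the two shapes apart only weakly. The forecaster expected that the chair path would have the lower barrier, and it guessed a margin of the size thought common for unconstrained chains.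

A convention for the energies is needed at this point: unless something else is named, an energy here is an electronic energy at ωB97M-V/def2-TZVP on geometries from B3LYP-D3(BJ)/def2-SVP in the gas phase, and a barrier is counted from the reactant at its lowest located minimum. The blind forecast that the chair path would have the lower barrier holds: the barrier in electronic energy above the reactant at its lowest located minimum at ωB97M-V/def2-TZVP//B3LYP-D3(BJ)/def2-SVP in the gas phase on the boat path, 36.4 kcal/mol, is higher than that on the chair path, 32.5 kcal/mol. On the size of the separation, the blind forecast of 6.0 kcal/mol for the gap by which the chair path would lie below the other, both barriers taken in electronic energy above the reactant at its lowest located minimum at ωB97M-V/def2-TZVP//B3LYP-D3(BJ)/def2-SVP in the gas phase, came out 2.1 kcal/mol too large. Stated directly, the barrier in electronic energy above the reactant at its lowest located minimum at ωB97M-V/def2-TZVP//B3LYP-D3(BJ)/def2-SVP in the gas phase of the boat path lies 3.9 kcal/mol above that of the chair path. In the verdict of the calculation, the chair path is favoured over the boat path, of the paths computed.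

The end point gives the two paths one common measure: the reaction energy in electronic energy between the separate, relaxed molecules of the two sides at ωB97M-V/def2-TZVP//B3LYP-D3(BJ)/def2-SVP in the gas phase on the chair path, -19.9 kcal/mol, and that on the boat path, -19.9 kcal/mol, are about the same.

What remains is the question of what sets the two saddle points apart. How far a bond has changed is counted in bond orders, and the bond orders are of Wiberg's kind, in the IAO basis, at B3LYP-D3(BJ)/def2-SVP. As for the place of each saddle point along its path, the transition state is central in both paths. Within the chair, at the chair transition state, C7-C9 is less advanced than O8-C5. The boat has the same sequence: at the boat transition state, C7-C9 is less advanced than O8-C5. In the shares of change themselves, the two paths are about the same in the mean share of their change in bond order that the two forming and breaking bonds have made, the share of its change in bond order that C7-C9 has made and the share of its change in bond order that O8-C5 has made, all at the transition state. One measure does separate the two shapes, taken over all six changing bonds: the synchronicity at the chair transition state, 0.78, is larger than that at the boat transition state, 0.70. The geometries have a level of their own, and there the barrier in electronic energy above the reactant at its lowest located minimum at B3LYP-D3(BJ)/def2-SVP in the gas phase on the chair path, 27.9 kcal/mol, is lower than that on the boat path, 31.0 kcal/mol.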